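`C[C:7]#[N+:1][CH2-:3].C[C:9](C1CC1)=[CH2:4]>>C[C:7]1=[N:1][CH2:3][CH2:4][C@:9]1(C)C1CC1`

`C[C:7]#[N+:1][CH2-:3].CCO[C:9](C)=[CH2:4]>>CCO[C@@:9]1(C)[C:7](C)=[N:1][CH2:3][CH2:4]1`

The two reactions drawn here belong to one class: read from left to right, each is a 1,3-dipolar cycloaddition of a nitrile ylide to an alkene.

Common to the cyclopropyl member and the ethoxy member is the nitrile ylide `[CH2-:3][N+:1]#[C:7]C`, a chain of C7, N1 and C3: C7 carries a methyl group and is triply bonded to N1, which bears the formal positive charge, and N1 is singly bonded to C3, a methylene end with the formal negative charge. Also common is the skeleton of the alkene: a terminal methylene carbon, C4, doubly bonded to C9, which carries a methyl group. In each reaction two new bonds form, C7-C9 and C3-C4, and no bond breaks as drawn; C9-C4 drops to a single bond in the same step. The link between C7 and N1, drawn triple in the ylide, is drawn double in the product. The one group that is changed sits on C9, an atom of a new bond: a cyclopropyl ring, joined through one of its carbons, in the cyclopropyl member, and an ethoxy group, joined through its oxygen, in the ethoxy member. Each product is a ring of five atoms, C7, N1, C3, C4 and C9, with a methyl group on C7; its C9 is a quaternary carbon bearing a methyl group and the changed group.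

All barriers here come from one level, B3LYP-D3(BJ)/def2-SVP, in the gas phase; gaps of 1.0 kcal/mol or less are left uncalled; the two barriers have the same kind of zero: the separated molecules; both kinds of energy rest on the geometries computed at B3LYP-D3(BJ)/def2-SVP, and the harmonic frequencies are computed there too; the free energies are for 298.15 K, each molecule taken as an ideal gas at 1 atm; two freely moving molecules have become one body at the saddle point, which trades translation and rotation for vibration, and the free energy counts this trade where the electronic energy does not.

The barriers in electronic energy are 5.3 kcal/mol for the cyclopropyl member and 8.8 kcal/mol for the ethoxy member: the cyclopropyl member has the lower barrier, by 3.5 kcal/mol.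

In free energy, the cyclopropyl member has a barrier of 18.2 kcal/mol and the ethoxy member one of 21.6 kcal/mol; the gap is 3.4 kcal/mol, and the lower barrier is the cyclopropyl member's.

The barriers move by +12.9 kcal/mol for the cyclopropyl member and by +12.8 kcal/mol for the ethoxy member between electronic energy and free energy; the gap, the ethoxy member's barrier less the cyclopropyl member's, goes from +3.5 kcal/mol to +3.4 kcal/mol: a move of 0.1 kcal/mol.

Among 84 counted pairs that 96 reactions of the class form, a single barrier moves by a median of 13.1 kcal/mol, the gap of a pair by a median of 0.3 kcal/mol, signs left aside; eight of ten gaps stay within 0.7 kcal/mol; the order that is called in electronic energy, in 57 pairs, stands in free energy in 55, is turned round in none and is too close to call in 2; this pair is one of those counted.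

As for a further pair of this class, the gap in electronic energy carries over to free energy as it is, within 0.7 kcal/mol in eight cases of ten; a barrier by itself moves by 13.1 kcal/mol in the median, at least twice as far as a gap (0.3 kcal/mol); none of these numbers says how accurate the harmonic treatment is.

Here the gap moves by 0.1 kcal/mol, which is within the allowance of 0.7 kcal/mol; the order of the two holds, with the cyclopropyl member the lower in electronic energy as in free energy.

How often such an estimate holds was counted on some computed cases of the class; for further cases it may hold less often.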